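What can be read off the drawing before any energy is asked for? The reactant `CNC(=O)[C@H:9]([CH2:4][CH:3]=[CH2:6])[CH:8]=[CH2:1]` carries a secondary amide group on C9, and C9 also bears a vinyl group through C8 and an allyl group through C4. In the product `CNC(=O)/[CH:9]=[CH:8]\[CH2:1][CH2:6][CH:3]=[CH2:4]` the amide group stands on a double bond. C6-C1 forms and C4-C9 breaks. C3-C4 rises to a double bond, and so does C9-C8. C6-C3 drops to a single bond, and so does C8-C1. The reacting atoms make a ring of six atoms at the transition state, a chair, with the amide carbonyl group s-cis to the developing C9-C8 double bond.

How high should the climb be? The forecaster reasoned that a carbonyl group on the carbon of the breaking bond would steady the allylic character growing there. It expected the climb to come out somewhat below that of the unsubstituted parent diene.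

And the balance of the two sides? The forecaster argued that the product's alkene should profit from its extra substituent and from conjugation with the carbonyl group. It thought that the cis geometry would take back a part of this, so the rearrangement should release some energy.

Which conventions must be fixed before a number means anything? Here they are: what follows is electronic energy at ωB97M-V/def2-TZVP on geometries from B3LYP-D3(BJ)/def2-SVP in the gas phase wherever nothing else is named, with each barrier counted from the reactant at its lowest located minimum. For this saddle point the calculation finds a barrier of 37.2 kcal/mol in electronic energy above the reactant at its lowest located minimum at ωB97M-V/def2-TZVP//B3LYP-D3(BJ)/def2-SVP in the gas phase. On the height of the climb, the blind forecast of 31.0 kcal/mol for the barrier in electronic energy above the reactant at its lowest located minimum at ωB97M-V/def2-TZVP//B3LYP-D3(BJ)/def2-SVP in the gas phase was 6.2 kcal/mol too low. The two sides are separated by a reaction energy of 0.0 kcal/mol in electronic energy between the separate, relaxed molecules of the two sides at ωB97M-V/def2-TZVP//B3LYP-D3(BJ)/def2-SVP in the gas phase. The blind forecast of -5.0 kcal/mol for the reaction energy in electronic energy between the separate, relaxed molecules of the two sides at ωB97M-V/def2-TZVP//B3LYP-D3(BJ)/def2-SVP in the gas phase was 5.0 kcal/mol too low.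

Is the bare electronic number the only one that can be quoted for this saddle point? Adding the vibrations at rest comes next: going from electronic energy to electronic energy with zero-point energy at B3LYP-D3(BJ)/def2-SVP in the gas phase moves the barrier, counted from the reactant at its lowest located minimum, by 0.7 kcal/mol, which counts as about the same. With thermal terms, going from electronic energy to enthalpy at B3LYP-D3(BJ)/def2-SVP in the gas phase lowers the barrier, counted from the reactant at its lowest located minimum, by 1.4 kcal/mol. The free energy of activation is the difference in free energy between the saddle point and the reactant. For this quantity the optimised structures yield a barrier of 38.1 kcal/mol in free energy (harmonic, 1 atm) above the reactant at its lowest located minimum at ωB97M-V/def2-TZVP//B3LYP-D3(BJ)/def2-SVP in the gas phase. What does another handling of the soft vibrations do? The answer is a barrier of 37.6 kcal/mol in free energy (low modes after Grimme, 1 atm) above the reactant at its lowest located minimum at ωB97M-V/def2-TZVP//B3LYP-D3(BJ)/def2-SVP in the gas phase. What remains to be asked is the standard state, and there the result is a barrier of 38.1 kcal/mol in free energy (harmonic, 1 M) above the reactant at its lowest located minimum at ωB97M-V/def2-TZVP//B3LYP-D3(BJ)/def2-SVP in the gas phase.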